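A sceptic starts from the drawing alone: `CC(=O)/[CH:4]=[N+:8](/C)[O-:6].CS(=O)(=O)[C:1](C)=[CH2:7]>>CC(=O)[C@H:4]1[N:8](C)[O:6][CH2:7][C@:1]1(C)S(C)(=O)=O`. C4 carries one hydrogen and an acetyl group, and a double bond joins it to N8. N8 bears a methyl group and a positive formal charge, and it is bonded to O6, which bears a negative formal charge. In the other molecule, C1 carries a methyl group and a methylsulfonyl group, and a double bond joins it to C7, a methylene end with no other substituent.

As drawn, from left to right, this step is a 1,3-dipolar cycloaddition of a nitrone to an alkene.

The pairing of the atoms can be checked on the drawn product: C4 is bonded to C1, O6 is bonded to C7, and C7 stands between O6 and C1. Two bonds form, C4-C1 and O6-C7, and a ring of five atoms closes: C4, N8, O6, C7 and C1. C4-N8 drops to a single bond, and C1-C7 drops to a single bond. The acetyl group stays on C4, and the methyl and methylsulfonyl groups both stay on C1, its neighbour in the ring. N8 keeps its methyl group and carries no formal charge in the drawn product; the same goes for O6. The transition state in question is endo, with methylsulfonyl as the reference group, and s-trans at the carbonyl group on C4.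

Terms come next: here the level is B3LYP-D3(BJ)/def2-SVP in the gas phase, energies are told in electronic energy and a barrier is measured from the complex of the two partners, save where something else is named. And by bond order is meant the Wiberg bond order in the IAO basis, by charge the IAO charge.

How far apart do C4 and C1 stand on the climb, and O6 and C7? At 25% of the stretch of the path in which the bonds change, the electronic energy at B3LYP-D3(BJ)/def2-SVP in the gas phase is 9.6 kcal/mol above the complex of the two partners, with C4-C1 at 2.65 Å (bond order 0.09), O6-C7 at 2.27 Å (0.15).

The path runs in one stage.

Where does the transition state lie? 58% of the stretch of the path in which the bonds change lies before the transition state. And judged by the bonds themselves? Judged by how far the bond changes have come at the transition state, 46% on average (under 40% early, over 60% late), the transition state is central; the per cent of the stretch says where it lies on the way, which is another measure.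

How high does it stand? The calculation finds a barrier that comes to 17.5 kcal/mol in electronic energy above the complex of the two partners at B3LYP-D3(BJ)/def2-SVP in the gas phase. Beside it stands a barrier that comes to 18.9 kcal/mol in electronic energy above the complex of the two partners at ωB97M-V/def2-TZVP//B3LYP-D3(BJ)/def2-SVP in the gas phase.

What do C4-C1 and O6-C7 measure on the descent? At 75% of the stretch of the path in which the bonds change, the electronic energy at B3LYP-D3(BJ)/def2-SVP in the gas phase is 12.0 kcal/mol above the complex of the two partners, with C4-C1 at 2.06 Å (bond order 0.58), O6-C7 at 1.64 Å (0.77). What remains then? From the point at 75% of that stretch the energy has 23.6 kcal/mol yet to fall to the minimum at the product end of the path. For the step as drawn, the calculation gives a -11.6 kcal/mol reaction energy in electronic energy between the minima at the two ends of the path at B3LYP-D3(BJ)/def2-SVP in the gas phase.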